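`Fc1ccc([C:7]#[N+:1][O-:8])cc1.FC(F)(F)[C:3]#[CH:6]`

What does exchanging the trifluoromethyl group on C3 of the alkyne for an ethyl group do to the barrier of this cycloaddition, and what differs at its transition state?

The trifluoromethyl member is drawn `Fc1ccc([C:7]#[N+:1][O-:8])cc1.FC(F)(F)[C:3]#[CH:6]>>Fc1ccc(-[c:7]2[n:1][o:8][c:3](C(F)(F)F)[cH:6]2)cc1`, and the ethyl member `Fc1ccc([C:7]#[N+:1][O-:8])cc1.CC[C:3]#[CH:6]>>CC[c:3]1[o:8][n:1][c:7](-c2ccc(F)cc2)[cH:6]1`. The molecule `[O-:8][N+:1]#[C:7]c1ccc(F)cc1` stays the same in both, and the alkyne changes from `[CH:6]#[C:3]C(F)(F)F` to `[CH:6]#[C:3]CC`. Read off the drawings, two bonds form, C7-C6 and O8-C3, and the product holds a ring of five atoms made of C7, N1, O8, C3 and C6. The varied group stands directly on C3, an atom that gains a bond, and C6, the other alkyne carbon, carries a hydrogen in both members.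

Three things are open. How high is the barrier in each member? Where does each step end? Which reacting atoms carry a different charge at the transition state?

What follows is electronic energy at ωB97M-V/def2-TZVP on geometries from B3LYP-D3(BJ)/def2-SVP in the gas phase, with each barrier counted from the separated molecules, wherever nothing else is named. For the barrier, from the trifluoromethyl member to the ethyl member the barrier in electronic energy above the separated molecules at ωB97M-V/def2-TZVP//B3LYP-D3(BJ)/def2-SVP in the gas phase goes up by 1.8 kcal/mol, from 12.6 kcal/mol to 14.4 kcal/mol. Read beside it, the barrier in electronic energy above the separated molecules at B3LYP-D3(BJ)/def2-SVP in the gas phase for the ethyl member, 10.3 kcal/mol, is higher than that for the trifluoromethyl member, 9.0 kcal/mol. At the end of the path both members reach their ring products, and the reaction energy in electronic energy between the separate, relaxed molecules of the two sides at ωB97M-V/def2-TZVP//B3LYP-D3(BJ)/def2-SVP in the gas phase for the trifluoromethyl member, -86.7 kcal/mol, and that for the ethyl member, -86.1 kcal/mol, are about the same.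

Now to the transition state of each member, where the reacting atoms form a ring of five atoms. The bond orders are of Wiberg's kind, in the IAO basis and the charges are IAO charges, at B3LYP-D3(BJ)/def2-SVP. On its place along the path, the transition state is early in both members. The two members are about the same in the mean share of their change in bond order that the two forming bonds have made and the charge on C7, all at the transition state. How evenly do the two forming bonds change? The calculation assigns a synchronicity of 0.88 at the transition state of the trifluoromethyl member and a synchronicity of 0.83 at the transition state of the ethyl member.

That leaves the charges on the alkyne carbons and on the oxygen that attacks. The varied group stands on C3. The bond to ask about next is O8-C3. What charge sits on its two ends? At the carbon end, the charge on C3 at the transition state of the trifluoromethyl member, -0.06 e, is more negative than that at the transition state of the ethyl member, 0.02 e. At the oxygen end, the charge on O8 at the transition state of the trifluoromethyl member, -0.28 e, is more positive than that at the transition state of the ethyl member, -0.32 e.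

The other forming bond is C7-C6. Its atom C7 belongs to the unchanged molecule, and C6 is the alkyne carbon bearing the hydrogen. On that carbon, the charge on C6 at the transition state of the ethyl member, -0.27 e, is more negative than that at the transition state of the trifluoromethyl member, -0.19 e.

Does the charge on C6 at the transition state go along with the barrier in this pair?

In this pair the lower barrier in electronic energy above the separated molecules at ωB97M-V/def2-TZVP//B3LYP-D3(BJ)/def2-SVP in the gas phase goes with the less negative charge on C6 at the transition state.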